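The ring of atoms in which the bonds change can be traced in the reaction as drawn, `c1csc(/[CH:1]=[CH:8]/[CH:4]=[CH2:3])c1.COC(=O)C[CH:9]=[O:5]>>COC(=O)C[C@H:9]1[C@@H:1](c2cccs2)[CH:8]=[CH:4][CH2:3][O:5]1`. It starts at C1, which bears the thiophene ring, runs through C8 and C4 to the methylene end C3, passes on to O5, then reaches C9 and closes back on C1. At the saddle point these reacting atoms form a ring of six atoms, and its shape is endo. As drawn, from left to right, this step is a hetero-Diels-Alder reaction of a diene with a heterodienophile.

Which bonds must change? C1-C9 forms and C3-O5 forms, and these two new bonds close the ring of the product. C9-O5 drops to a single bond, C1-C8 drops to a single bond and C4-C3 drops to a single bond, while C8-C4 rises to a double bond.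

Where was this saddle point located? It and the minima on both sides were optimised at B3LYP-D3(BJ)/def2-SVP, and every other level here is a single point on those structures. How high is the barrier at the geometry's own level, and how far does the number differ at the others? Energies are given in electronic energy at B3LYP-D3(BJ)/def2-SVP in the gas phase and a barrier is counted from the separated molecules, unless something else is named. In the calculation the climb comes out as a 20.9 kcal/mol barrier at B3LYP-D3(BJ)/def2-SVP in the gas phase, in electronic energy, above the separated molecules. The step as a whole carries a reaction energy of -24.8 kcal/mol at B3LYP-D3(BJ)/def2-SVP in the gas phase, in electronic energy, between the separate, relaxed molecules of the two sides.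

What does B3LYP/6-31G(d) give for this saddle point? The climb there stands at a 30.5 kcal/mol barrier at B3LYP/6-31G(d)//B3LYP-D3(BJ)/def2-SVP in the gas phase, in electronic energy, above the separated molecules. For the whole step the calculation has a reaction energy of -13.6 kcal/mol at B3LYP/6-31G(d)//B3LYP-D3(BJ)/def2-SVP in the gas phase, in electronic energy, between the separate, relaxed molecules of the two sides. With B3LYP-D3(BJ)/def2-SVP as the reference, B3LYP/6-31G(d)//B3LYP-D3(BJ)/def2-SVP gives a barrier, counted from the separated molecules, that is 9.6 kcal/mol higher, in electronic energy in the gas phase.

The next question keeps that basis set and takes another functional: what does M06-2X/6-31G(d) give? Here the climb is a 22.4 kcal/mol barrier at M06-2X/6-31G(d)//B3LYP-D3(BJ)/def2-SVP in the gas phase, in electronic energy, above the separated molecules. The step as a whole comes with a reaction energy of -32.4 kcal/mol at M06-2X/6-31G(d)//B3LYP-D3(BJ)/def2-SVP in the gas phase, in electronic energy, between the separate, relaxed molecules of the two sides. With B3LYP-D3(BJ)/def2-SVP as the reference, M06-2X/6-31G(d)//B3LYP-D3(BJ)/def2-SVP gives a barrier, counted from the separated molecules, that is 1.5 kcal/mol higher, in electronic energy in the gas phase.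

One question remains, on a level with another functional and another basis set: what does ωB97X-D/6-311+G(d,p) give? These single points place the saddle point at a 26.1 kcal/mol barrier at ωB97X-D/6-311+G(d,p)//B3LYP-D3(BJ)/def2-SVP in the gas phase, in electronic energy, above the separated molecules. Across the step the calculation returns a reaction energy of -26.0 kcal/mol at ωB97X-D/6-311+G(d,p)//B3LYP-D3(BJ)/def2-SVP in the gas phase, in electronic energy, between the separate, relaxed molecules of the two sides. With B3LYP-D3(BJ)/def2-SVP as the reference, ωB97X-D/6-311+G(d,p)//B3LYP-D3(BJ)/def2-SVP gives a barrier, counted from the separated molecules, that is 5.2 kcal/mol higher, in electronic energy in the gas phase.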